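The groups at the reacting atoms come straight off the drawing: `[BH3-:1][NH3+:4].CC(C)(C)OC[CH:6]=[O:8]>>[BH2:1][NH2:4].CC(C)(C)OC[CH2:6][OH:8]`. The step drawn here, read from left to right, is a transfer of two hydrogens from an amine borane to a carbonyl group.

What does the first molecule carry at its reacting atoms? In `[BH3-:1][NH3+:4]`, B1 and N4 are joined by a single bond, and the molecule has no carbon atom. B1 bears three hydrogens, H1 among them, and a formal negative charge. N4 bears three hydrogens, H4 among them, and a formal positive charge. The molecule as a whole is neutral.

What does the second molecule offer? `CC(C)(C)OC[CH:6]=[O:8]` is an aldehyde. C6 bears one hydrogen, a double bond to O8 and a methylene group. That methylene group carries an ether oxygen, and the ether oxygen carries a tert-butyl group. O8 is bonded to C6 alone and bears no hydrogen as drawn. Neither the ether oxygen nor the tert-butyl group has a bond on the list of those that change.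

Which bonds change between these named atoms? Two bonds break and two form. H1 leaves boron for carbon: B1-H1 breaks and H1-C6 forms. H4 leaves nitrogen for oxygen: H4-N4 breaks and H4-O8 forms. In the same step, C6-O8 drops to a single bond.

What is new in the products? `CC(C)(C)OC[CH2:6][OH:8]` is an alcohol: C6 now bears two hydrogens, and O8 bears the former H4. In `[BH2:1][NH2:4]`, the formal charges are gone, and B1 and N4 each bear two hydrogens.

Counted from the complex of the two partners: electronic energies, gas phase, geometries from B3LYP-D3(BJ)/def2-SVP throughout. From the separated molecules this step's barrier at M06-2X/def2-TZVP reads 0.9 kcal/mol; they first bind to a complex 10.7 kcal/mol below them, and from that complex the barriers here are counted. At M06-2X/def2-TZVP this step's barrier is 11.6 kcal/mol, at ωB97M-V/def2-TZVP 14.3 kcal/mol: a move by +2.7 kcal/mol. The class's own record, 155 steps computed alike: a median move of +2.3 kcal/mol, eight of ten from +1.7 kcal/mol to +2.9 kcal/mol: this step lies inside that span. The barrier at M06-2X/def2-TZVP with the class's median added came within 0.6 kcal/mol of the barrier at ωB97M-V/def2-TZVP in eight of ten or more of these steps: allow for as much on a next step of the class. On this step itself 11.6 kcal/mol with the median added gives 13.9 kcal/mol, 0.4 kcal/mol from the 14.3 kcal/mol at ωB97M-V/def2-TZVP: within that allowance; without the median added the miss is 2.7 kcal/mol; this step is itself among the 155 steps counted.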